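What can be read off the drawing alone? Take the structures as drawn: `[C@@H]1(Cc2c(c(C=C(C)C)ccc2[CH:2]=[O:4])[C@@]1(OC)C)O.O=[C:10]([OH:1])[C@@H]1CCC[N:8]1[C:6]1=[CH:3]CCCC1>>[O-:1][C:10](=O)[C@H]1/[N+:8](=[C:6]2/CCCC[C@@H:3]2[C@@H:2](c2c3C[C@H](O)[C@@](c3c(C=C(C)C)cc2)(C)OC)[OH:4])CCC1`. C2 is the aldehyde carbon of the substrate, bonded to O4 by a double bond and attached to a benzene ring. C3 is the ring carbon of the cyclohexanone proline enamine that bears one hydrogen, and a double bond joins it to C6. C6 carries N8, the nitrogen of the five-membered proline ring. The ring carbon next to N8 carries the carboxylic acid group, in which C10 holds O1 and O1 holds H1.

The change drawn is an addition of a proline enamine to an aldehyde.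

Comparing the two sides, two bonds form, C2-C3 and O4-H1, and one breaks, H1-O1. C6-C3 falls to a single bond, N8-C6 rises to a double bond, and C2-O4 falls to a single bond. In the product N8 carries a formal plus charge and O1 a formal minus charge.

The drawing leaves questions open. At the saddle point, how close are C2 and C3? The optimised structure of the saddle point has C2-C3 measuring 1.96 Å at the saddle. Set beside it is C2-C3 at 1.59 Å at the path's product end. And which oxygen holds H1 there? H1-O1 at the saddle point, 1.11 Å, is shorter than O4-H1, 1.30 Å. For comparison, the two outer structures give H1-O1 measuring 0.99 Å at the reactant end and O4-H1 at 0.97 Å at the end of the path.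

Lengths need a second measure beside them. Here, the bond orders are of Wiberg's kind, by GFN2-xTB. Does C2-C3 carry real bonding at the transition state, and how is H1 shared? The transition state has a bond order of 0.48 for C2-C3 in the transition structure, beside a bond order of 0.30 for O4-H1 and a bond order of 0.53 for H1-O1. What of the three bonds drawn differently on the two sides? The same structure gives a bond order of 1.29 for C6-C3, a bond order of 1.40 for N8-C6 and a bond order of 1.35 for C2-O4. And O1-C10, drawn single on both sides? The computed structure has a bond order of 1.30 for O1-C10.

Only energies remain to be asked about.

The origin of geometries and energies is OrbMol v2, which is a neural network potential.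

For all that comes next, the scale is gas-phase free energy (low modes treated after Grimme, at 298 K and 1 atm), from the two partners' complex, unless said otherwise. How high is the saddle point? The computation finds a barrier of 20.7 kcal/mol. And where does the step stand as a whole? The computed result is a reaction energy that comes to 5.1 kcal/mol from start to end of the path. The barrier is that of a single starting conformer. The potential imitates ωB97M-V with def2-TZVPD. To match DFT on similar steps, the energy of the saddle point was lowered by three tenths of a kcal/mol.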